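`CC[C:7]#[N+:8][N-:3]C.C=[C:5]=[CH2:9]`

Start with what you can read off the drawing: which groups sit on the reacting atoms? The one molecule has an ethyl group on C7 and a methyl group on N3; the other has two hydrogens on C9 and a methylene end double-bonded to C5. Here is the reaction: `CC[C:7]#[N+:8][N-:3]C.C=[C:5]=[CH2:9]>>C=[C:5]1[C:7](CC)=[N:8][N:3](C)[CH2:9]1`. As drawn, from left to right, this step is a 1,3-dipolar cycloaddition of a nitrile imine to an alkene. What is each molecule? The nitrile imine has C7 triple-bonded to N8, a positive charge on N8 and a negative charge on N3. The other partner is allene, with C5 as its central carbon and C9 as one of its two ends. Which bonds form? You get two new bonds, C7-C5 and N3-C9. C5-C9 drops to a single bond, and C7-N8, triple in the reactant, is a double bond in the product, which carries no formal charge.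

No structure was relaxed in a solvent model: each such model acts on the gas-phase geometries as they are; each barrier stands above the separated molecules; every barrier here is an electronic energy at B3LYP-D3(BJ)/def2-SVP. In the gas phase this step's barrier is 4.6 kcal/mol; in a conductor-like polarizable continuum model of acetonitrile it is 6.1 kcal/mol: the change of medium shifts the barrier by +1.5 kcal/mol. Among the steps counted for the class, 217 in all, the median shift of the barrier is +2.2 kcal/mol; eight of ten lie between +1.4 kcal/mol and +3.0 kcal/mol; this step, itself counted, lies within that span. With a further step of the class in view, add 2.2 kcal/mol to its barrier in the gas phase to estimate the one in the conductor-like model of acetonitrile, in most cases within 0.8 kcal/mol, the span's greatest distance from the median; what the margin covers is the shift's spread among the counted steps, not a model's error. Carried out on this step, the rule gives 4.6 kcal/mol plus 2.2 kcal/mol, that is 6.8 kcal/mol, and the calculation in the conductor-like model of acetonitrile has 6.1 kcal/mol, a distance of 0.7 kcal/mol, inside the margin; had nothing been added, 1.5 kcal/mol would lie between the two.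

How often such an estimate holds was counted on some computed cases of the class; for further cases it may hold less often.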